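The two reactants are `O[C:8](O)=[O:6]` and `N[C:5](=O)[OH:1]`. In the first, C8 bears two hydroxyl groups and a doubly bonded oxygen, O6. In the second, C5 carries an amino group, a carbonyl oxygen and the hydroxyl oxygen O1. The product is `N[C:5](=O)[O:6][C:8](O)(O)[OH:1]`, in which O6 bridges the two carbons and C8 holds four oxygens. Read off the drawings, two bonds are made and one is given up: C8-O1 forms, O6-C5 forms, and C5-O1 breaks. The double bond C8-O6 drops to a single bond. The four reacting atoms, two carbons and two oxygens, close a ring of four at the transition state, and the hydroxyl group on O1 passes whole from one carbon to the other.

From the structures alone, a forecaster reasoned as follows. The forecaster judged that a carbonyl oxygen should be a poor nucleophile. It reasoned that the amino group on C5 would make that carbon a reluctant partner for O6. With no catalyst at hand and a ring of four atoms to pass through, the forecaster expected a costly climb from the complex of the two acids. On the sequence, the forecaster argued that O6 could begin to bind C5 while O1 is still attached there, so that O6-C5 should change before C8-O1. The forecaster pictured O1 swinging over to C8 only afterwards, and it reasoned that the path would therefore run in two stages through one transition state. The forecaster thought the product, with its four oxygens on one carbon, would lie above the reactants, so the transition state was expected to be late.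

Two conventions are needed to follow the path. For the energies, unless something else is named, an energy here is an electronic energy at B3LYP-D3(BJ)/def2-SVP in the gas phase, and a barrier is counted from the complex of the two partners. For the bonds, bond orders are Wiberg bond orders in the IAO basis.

The place to look is the top of the profile, where all three changing bonds of the ring can be inspected at once: 54% into the stretch of the path in which the bonds change, the electronic energy at B3LYP-D3(BJ)/def2-SVP in the gas phase stands at 67.1 kcal/mol above the complex of the two partners; C8-O1 is 1.82 Å long (bond order 0.41), O6-C5 is 1.60 Å long (0.61), C5-O1 is 1.73 Å long (0.50). The calculation gives a barrier of 67.1 kcal/mol in electronic energy above the complex of the two partners at B3LYP-D3(BJ)/def2-SVP in the gas phase. On the same geometries, the second method gives a barrier of 64.7 kcal/mol in electronic energy above the complex of the two partners at ωB97M-V/def2-TZVP//B3LYP-D3(BJ)/def2-SVP in the gas phase. On the height of the climb, the blind forecast of 45.0 kcal/mol for the barrier in electronic energy above the complex of the two partners at B3LYP-D3(BJ)/def2-SVP in the gas phase came out 22.1 kcal/mol too low.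

Where does this summit lie among the bond changes? On that question, the blind forecast that the transition state would be late does not hold: judged by how far the bond changes have come, the transition state is central.

What remains is the state of the ring at the product end of the stretch, where O1 is to be sought on C8 and O6 on C5: 99% into the stretch of the path in which the bonds change, the electronic energy at B3LYP-D3(BJ)/def2-SVP in the gas phase stands at 31.7 kcal/mol above the complex of the two partners; C8-O1 is 1.42 Å long (bond order 0.91), O6-C5 is 1.39 Å long (0.95), C5-O1 is 2.27 Å long (0.03).

Do the bonds change one after the other? On the sequence, the blind forecast that O6-C5 would change before C8-O1 along the path has the numbers leaning in its favour: they put O6-C5 ahead at the transition state, though not by enough on every measure for a firm call. On the form of the path, the forecast that the path would run in two stages does not hold: along the path the bonds change in one stage.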